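`CC(=O)[C:8]#[N+:2][O-:5].CCOC(=O)[C:9]#[CH:1]`

An acetyl group sits on C8 of the nitrile oxide `CC(=O)[C:8]#[N+:2][O-:5]`, attached through its carbonyl carbon; C8 is triply bonded to N2, which bears a positive formal charge and carries O5 with a negative formal charge. In the alkyne `CCOC(=O)[C:9]#[CH:1]`, C9 bears an ethyl ester group, also attached through its carbonyl carbon, and C1 is the terminal carbon with its one hydrogen. The reaction as drawn is `CC(=O)[C:8]#[N+:2][O-:5].CCOC(=O)[C:9]#[CH:1]>>CCOC(=O)[c:9]1[o:5][n:2][c:8](C(C)=O)[cH:1]1`. As drawn, from left to right, this step is a 1,3-dipolar cycloaddition of a nitrile oxide to an alkyne. Two bonds form: C8-C1 joins the acetyl-bearing carbon to the hydrogen-bearing end of the alkyne, and O5-C9 joins the oxygen to the ester-bearing end. C8-N2 and C1-C9, both drawn triple in the reactants, are ring bonds in the product `CCOC(=O)[c:9]1[o:5][n:2][c:8](C(C)=O)[cH:1]1`, an isoxazole with no formal charges. The acetyl group stands beside the ring nitrogen and the ester group beside the ring oxygen. Every barrier here is an electronic energy at B3LYP-D3(BJ)/def2-SVP; the geometries are those optimised in the gas phase, and a solvent model enters by single-point energies on them; as its zero a barrier has the separated molecules. For this step a barrier of 3.9 kcal/mol in the gas phase stands beside one of 4.9 kcal/mol in a conductor-like polarizable continuum model of toluene; that makes a shift of +1.0 kcal/mol. With 285 steps of this class counted, eight of ten shifts lie from +0.6 kcal/mol to +1.6 kcal/mol, around a median of +1.1 kcal/mol; this step is one of the counted; it lies within that span. If a further step of this class is in question, add 1.1 kcal/mol to its barrier in the gas phase to estimate the one in the conductor-like model of toluene, plus or minus 0.5 kcal/mol, the span's greatest distance from the median; what the margin covers is the shift's spread among the counted steps, not a model's error. Worked through for this step, 3.9 kcal/mol plus 1.1 kcal/mol equals 5.0 kcal/mol, beside 4.9 kcal/mol computed in the conductor-like model of toluene; the two lie 0.1 kcal/mol apart, inside the margin; with nothing added the gap would be 1.0 kcal/mol.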